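`[CuH:4]<-1(<-[CH2:1]=[CH:3]1COc1cc2c(CCNCC2)cc1)<-[C]1N(C)C(=C(N1C)C)C`

Next to Cu4 sit the hydrogen H4, the alkene C1-C3 held side-on, and a ring ligand bound through the carbon between its ring nitrogens. The alkene is terminal: C1 is its end carbon, and C3 bears an aryl ether arm. The benzene ring of that arm is fused to a saturated ring that holds a secondary amine. The step is drawn here: `[CuH:4]<-1(<-[CH2:1]=[CH:3]1COc1cc2c(CCNCC2)cc1)<-[C]1N(C)C(=C(N1C)C)C>>[Cu:4](<-[C]1N(C)C(C)=C(N1C)C)[CH2:1][CH2:3]COc1cc2c(CCNCC2)cc1`. The ligands of Cu4 at the start include a tetramethyl imidazolylidene carbene. What happens here is an insertion of an alkene into a copper-hydrogen bond that leaves copper on the end carbon. In the drawing, the atoms that move are those at the metal and the alkene, while the aryl ether arm and the ring ligand stay intact. In the drawing C3-H4 forms while Cu4-H4 and Cu4-C3 break. Behind both geometries and energies stands the neural network potential OrbMol v2; the potential was trained to reproduce ωB97M-V/def2-TZVPD, and geometries and energies carry a correction from a small network, which learned at that level from related steps but from none that leave copper on the end carbon. All three points were treated as singlets. This is a single step of the cycle, from a complex taken as formed. The drawing leaves some questions open. Which alkene carbon takes H4, and did the calculation decide this? The direction of addition was fixed by the drawing and not chosen by the calculation, and the direction with Cu4 on C3 is not part of this account. Does the secondary amine or the aryl ether take part in another path? No other reactive group of the molecule was tested. What becomes of the bonds around the metal on the way up? In the starting form Cu4-H4 is 1.59 Å, at the top of the barrier 1.63 Å. In the starting form Cu4-C3 is 2.04 Å, at the top of the barrier 2.05 Å. How far has the incoming hydrogen travelled at that point? At the top of the barrier C3-H4 reads 1.57 Å. What happens to the alkene itself? C3-C1 passes from 1.38 Å in the starting form to 1.45 Å at the top of the barrier. In the final form, C1 and C3 are both methylene carbons in an alkyl chain, and Cu4 holds that chain and the ring ligand. No bond lengths are given for the end, as too few were checked. What separates the three points in energy? The scale is gas-phase electronic energy, from the starting minimum. This step has a 16.3 kcal/mol barrier. One starting conformer lies behind the barrier. The final form then completes the energy profile. The second minimum sits 18.0 kcal/mol below the first. Electronic energies include no zero-point energy, and a hydrogen moves in this step.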